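`C1C[N+:6]([O-:8])=[CH:4]C1.c1coc([C:1]#[CH:5])n1>>c1coc([C:1]2=[CH:5][O:8][N:6]3CCC[C@@H:4]32)n1`

`C1C[N+:6]([O-:8])=[CH:4]C1.N#CC[C:1]#[CH:5]>>N#CC[C:1]1=[CH:5][O:8][N:6]2CCC[C@@H:4]21`

The two reactions shown share their class: either one, taken from left to right as drawn, is a 1,3-dipolar cycloaddition of a nitrone to an alkyne.

Single change between the two: the group on C1, oxazol-2-yl in the oxazol-2-yl member and cyanomethyl in the cyanomethyl member. Left-hand side of each: a cyclic nitrone, its five-membered ring holding a C4-N6 double bond, with a formal plus charge on N6 and a formal minus charge on O8, and a terminal alkyne with a C1-C5 triple bond. C5 is the end carbon, and C1 carries the group. Right-hand side of each: one bicyclic molecule. It has two bonds that the left-hand side lacks, C4-C1 and O8-C5. They close a new five-membered ring of C1, C5, O8, N6 and C4, fused to the nitrone's ring along C4-N6. C4-N6 is now a single bond, C1-C5 a double bond, and the formal charges on N6 and O8 are gone. The group sits directly on C1 on both sides, an atom whose bonds change. In the oxazol-2-yl member, C1 is bonded to the oxazole ring carbon between that ring's oxygen and nitrogen. In the cyanomethyl member, C1 is bonded to a methylene carbon, and the cyano group stands on that carbon, one atom away from C1.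

Right-hand side less left-hand side, taken between the separate, relaxed molecules of the two sides: that is either member's reaction energy; neither the kind of energy nor the medium changes: each number is an electronic reaction energy in the gas phase; lower means further towards the negative; at 1.0 kcal/mol or less apart, two reaction energies are too close to call; the four numbers rest on the structures optimised at B3LYP-D3(BJ)/def2-SVP.

The reaction energies at B3LYP-D3(BJ)/def2-SVP are -57.2 kcal/mol (the oxazol-2-yl member) and -52.4 kcal/mol (the cyanomethyl member); the oxazol-2-yl member's reaction energy is the lower of the two, by 4.8 kcal/mol.

At ωB97M-V/def2-TZVP the reaction energy of the oxazol-2-yl member is -57.3 kcal/mol and that of the cyanomethyl member -52.4 kcal/mol; the oxazol-2-yl member's reaction energy is the lower of the two, by 4.9 kcal/mol.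

On paper, the cyanomethyl member's reaction forwards and the oxazol-2-yl member's backwards add up to an exchange, whose energy is the cyanomethyl member's reaction energy less the oxazol-2-yl member's.

As the level changes, the oxazol-2-yl member's reaction energy shifts by -0.1 kcal/mol, the cyanomethyl member's by 0.0 kcal/mol: the difference goes from +4.8 kcal/mol to +4.9 kcal/mol, a change of 0.1 kcal/mol.

For this class the count runs over 474 pairs, which draw on 451 reactions: one reaction energy shifts by 1.0 kcal/mol and a pair's difference by 0.7 kcal/mol (median sizes); in eight pairs out of ten the difference changes by 1.9 kcal/mol at most; a lower member can be named at B3LYP-D3(BJ)/def2-SVP in 310 pairs: at ωB97M-V/def2-TZVP the same member is lower in 280, the other in 1, and the call is too close in 29; this pair is one of the pairs counted for the class.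

Given a further pair from this class, take the difference at ωB97M-V/def2-TZVP to be its value at B3LYP-D3(BJ)/def2-SVP: within 1.9 kcal/mol of that value eight times out of ten; of the 310 ranked pairs the ranking survives in 280; a difference changes by 0.7 kcal/mol in the median, a reaction energy on its own shifts by 1.0 kcal/mol: more, though not twice as much; agreement between the two settings is counted; the accuracy of either level is a separate matter.

Held against that rule, this pair's difference changes by 0.1 kcal/mol, within the rule's 1.9 kcal/mol; and the oxazol-2-yl member keeps the lower reaction energy from B3LYP-D3(BJ)/def2-SVP to ωB97M-V/def2-TZVP.

How often such an estimate holds was counted on some computed cases of the class; for further cases it may hold less often.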